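`C=[CH:4]C.N=[C:1]=[N:6][CH:3]=[CH2:8]`

The ring in which the bonds change has six atoms at the saddle point: C1, N6, C3, C8, H4 and C4. Two molecules come in, `C=[CH:4]C` and `[CH2:8]=[CH:3][N:6]=[C:1]=N`. In `C=[CH:4]C`, C4 is the middle carbon of the double bond and carries the hydrogen H4. In `[CH2:8]=[CH:3][N:6]=[C:1]=N`, C1 sits between two nitrogens, and N6 carries a vinyl group made of C3 and C8, with C8 as its end carbon. Now read the bonds off the drawings. C4-H4 breaks, C8-H4 forms and C1-C4 forms. C1-N6 drops to a single bond, C3-N6 rises to a double bond and C8-C3 drops to a single bond. The product is `[H]/N=[C:1](/[N:6]=[CH:3]\[CH3:8])[C:4](=C)C`: C8 has become a methyl group, and C4 keeps its double bond to its methylene end.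

Anyone planning this reaction has two questions. How high is the barrier, and how far does that number differ from one level to another? The saddle point and the minima on both sides were optimised at B3LYP-D3(BJ)/def2-SVP, and every other level is a single point on those geometries. What follows is electronic energy at B3LYP-D3(BJ)/def2-SVP in the gas phase wherever nothing else is named, with each barrier counted from the separated molecules. The climb to the saddle point comes out as a 39.3 kcal/mol barrier in electronic energy above the separated molecules at B3LYP-D3(BJ)/def2-SVP in the gas phase.

What does the single point that keeps the basis set of the geometry give? That calculation yields a 47.0 kcal/mol barrier in electronic energy above the separated molecules at B3LYP/def2-SVP//B3LYP-D3(BJ)/def2-SVP in the gas phase. Set against B3LYP-D3(BJ)/def2-SVP, B3LYP/def2-SVP//B3LYP-D3(BJ)/def2-SVP raises the barrier, counted from the separated molecules, by 7.7 kcal/mol, both in electronic energy in the gas phase.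

Two levels remain, and they share one basis set. The first of them returns a 46.5 kcal/mol barrier in electronic energy above the separated molecules at M06-2X/def2-TZVP//B3LYP-D3(BJ)/def2-SVP in the gas phase. Set against B3LYP-D3(BJ)/def2-SVP, M06-2X/def2-TZVP//B3LYP-D3(BJ)/def2-SVP raises the barrier, counted from the separated molecules, by 7.2 kcal/mol, both in electronic energy in the gas phase. The second returns a 46.2 kcal/mol barrier in electronic energy above the separated molecules at ωB97M-V/def2-TZVP//B3LYP-D3(BJ)/def2-SVP in the gas phase. Set against B3LYP-D3(BJ)/def2-SVP, ωB97M-V/def2-TZVP//B3LYP-D3(BJ)/def2-SVP raises the barrier, counted from the separated molecules, by 6.9 kcal/mol, both in electronic energy in the gas phase.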